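`C[C@@:8]12CC[C@@H:2]([CH:9]=[N:7]1)[N:5]=[N:3]2>>C[C:8]1=[N:7][CH:9]=[CH:2]CC1.[N:5]#[N:3]`

`CC(=O)N(C)[C@H]1C[C@@:8]2(C)[N:7]=[CH:9][C@@H:2]1[N:5]=[N:3]2>>CC(=O)N(C)[C@H]1C[C:8](C)=[N:7][CH:9]=[CH:2]1.[N:5]#[N:3]`

One class holds both reactions shown: taken from left to right as drawn, either one is a retro-Diels-Alder loss of dinitrogen from the bridged adduct of an azine and an alkene or allene.

The hydrogen member and the acetyl(methyl)amino member share one reacting core. Each left-hand side is a single bridged bicycle with bridgehead carbons C8 and C2, linked by three bridges: the nitrogen pair N3-N5, the carbon-nitrogen pair C9-N7, and a chain of two carbons. Each right-hand side holds two molecules: dinitrogen and a six-membered ring built from C8, N7, C9, C2 and the two chain carbons. C8-N3 and N5-C2 break in both reactions. C8-N7 rises to a double bond, C2-C9 rises to a double bond, C9-N7 drops to a single bond, and N3-N5 rises to a triple bond, the bond of dinitrogen. The one changed group stands on the chain carbon bonded to C2: this carbon carries a hydrogen in the hydrogen member and an acetyl(methyl)amino group, attached through its nitrogen, in the acetyl(methyl)amino member. On both sides of each reaction, that carbon is next to C2, and the second chain carbon lies between it and C8.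

A reaction energy is, for both members, the difference between the separate, relaxed molecules of the two sides, left-hand side subtracted from right-hand side; the four numbers rest on the structures optimised at B3LYP-D3(BJ)/def2-SVP; a difference of 1.0 kcal/mol or less is too close to call; above that, the lower reaction energy is the more negative or less positive one; what is compared throughout is the electronic reaction energy in the gas phase.

At B3LYP-D3(BJ)/def2-SVP, -31.6 kcal/mol is computed as the reaction energy of the hydrogen member, -34.4 kcal/mol as that of the acetyl(methyl)amino member; the acetyl(methyl)amino member's reaction energy is the lower of the two, by 2.8 kcal/mol.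

The hydrogen member's reaction energy at B3LYP-D3(BJ)/def2-TZVP amounts to -37.2 kcal/mol, the acetyl(methyl)amino member's to -40.3 kcal/mol: the acetyl(methyl)amino member is lower in reaction energy by 3.1 kcal/mol.

On paper, the acetyl(methyl)amino member's reaction forwards and the hydrogen member's backwards add up to an exchange, whose energy is the acetyl(methyl)amino member's reaction energy less the hydrogen member's.

The step from B3LYP-D3(BJ)/def2-SVP to B3LYP-D3(BJ)/def2-TZVP changes the reaction energy of the hydrogen member by -5.6 kcal/mol and that of the acetyl(methyl)amino member by -5.9 kcal/mol; the difference between the two changes by 0.3 kcal/mol, from -2.8 kcal/mol to -3.1 kcal/mol.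

In this class, where 416 pairs of 385 reactions are counted, one reaction energy shifts by 5.7 kcal/mol and a pair's difference by 0.2 kcal/mol (median sizes); in eight pairs out of ten the difference changes by 0.5 kcal/mol at most; of 191 pairs with a lower member at B3LYP-D3(BJ)/def2-SVP, that member is still the lower at B3LYP-D3(BJ)/def2-TZVP in 182, the other one in none, and the call is too close in 9; the pairs counted for the class include this pair.

If a further pair from the class is to be judged, take the difference at B3LYP-D3(BJ)/def2-TZVP to be its value at B3LYP-D3(BJ)/def2-SVP: within 0.5 kcal/mol of that value eight times out of ten; the lower member stays the lower in 182 of 191 pairs that can be ranked; a difference changes by 0.2 kcal/mol in the median, a reaction energy on its own shifts by 5.7 kcal/mol: at least twice as much; the accuracy of either level is not what these counts test.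

This pair's own difference changes by 0.3 kcal/mol between the two settings, within the rule's 0.5 kcal/mol; the acetyl(methyl)amino member stays the lower member, at B3LYP-D3(BJ)/def2-SVP and at B3LYP-D3(BJ)/def2-TZVP.

How often such an estimate holds was counted on some computed cases of the class; for further cases it may hold less often.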